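First look, through the forecaster's eyes: `CN(C)C(=O)[C:7]1=[CH:9][CH:6]=[CH:8][C@:1]1(C)[CH:5]=O>>CN(C)C(=O)[C@@:7]1([CH:5]=O)[CH:9]=[CH:6][CH:8]=[C:1]1C`. The forecaster thought at once of a formyl group on the move around a ring.

I read the drawing for myself before going on. The ring has five carbons: C1, C7, C9, C6 and C8. C1 is saturated and carries a methyl group and the formyl carbon C5. C7 carries the dimethylamide group. On the right side, C5 sits on C7 and the methyl group stays on C1. So C5-C1 breaks and C5-C7 forms. The double bonds of the ring move as well. C1-C8 rises to a double bond, and so does C9-C6. C7-C9 drops to a single bond, and so does C6-C8. The step drawn here, read from left to right, is a [1,5]-sigmatropic shift of an acyl group around a cyclopentadiene ring.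

Now I go back to the forecaster and take its reasoning one step at a time. The forecaster reasoned that the moving group brings a carbonyl pi system of its own. The forecaster thought that this pi system could interact with the pentadienyl fragment during transit. That contact should make the barrier lower than for a simple alkyl group. The s-trans path should lose part of that help and should cost somewhat more than the alternative orientation.

Next, the position of the transition state. The forecaster reasoned that the bond lost and the bond gained are alike, each joining the formyl carbon to a ring carbon. The forecaster judged reactant and product to be similarly substituted. So the transition state should be central, with C5 bridging C1 and C7 at stretched distances of like size. The forecaster expected C5-C7 to be a little longer than C5-C1, since C7 bears the amide. From all this it would give one figure for the barrier and one for each partial bond.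

That is my starting point. Now the calculation, one item at a time.

Energies are given in electronic energy at ωB97M-V/def2-TZVP//B3LYP-D3(BJ)/def2-SVP in the gas phase and a barrier is counted from the reactant at its lowest located minimum, unless something else is named. What does the climb cost? The calculation gives a barrier of 26.5 kcal/mol at ωB97M-V/def2-TZVP//B3LYP-D3(BJ)/def2-SVP in the gas phase, in electronic energy, above the reactant at its lowest located minimum. The blind forecast of 24.0 kcal/mol for the barrier in electronic energy above the reactant at its lowest located minimum at ωB97M-V/def2-TZVP//B3LYP-D3(BJ)/def2-SVP in the gas phase proved 2.5 kcal/mol too low. The other end of the step comes next, and there I note a 3.1 kcal/mol reaction energy at ωB97M-V/def2-TZVP//B3LYP-D3(BJ)/def2-SVP in the gas phase, in electronic energy, between the reactant and the product, each at its lowest located minimum.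

Now the geometry, bond by bond. I start with the bond that breaks. The reactant has a C5-C1 distance of 1.57 Å at the reactant end of the path. At the saddle point I find a C5-C1 distance of 1.99 Å at the transition state. The forecast of 2.12 Å for C5-C1 proved 0.13 Å too long, which counts as a hit.

I turn to the bond that forms. The optimised saddle point has a C5-C7 distance of 1.96 Å. The forecast of 2.22 Å for C5-C7 proved 0.26 Å too long. The product has a C5-C7 distance of 1.56 Å at the product end of the path.

Distances are settled, so I move on to the bonding. Charges are IAO charges and bond orders are Wiberg bond orders in the IAO basis, at B3LYP-D3(BJ)/def2-SVP. At the saddle point I read a C5-C7 bond order of 0.38 at the transition state and a C5-C1 bond order of 0.35. In the ring I read a C1-C8 bond order of 1.37 and a C9-C6 bond order of 1.47. The other ring pair stands at a C7-C9 bond order of 1.29 and a C6-C8 bond order of 1.40.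

Charges are next, each atom beside itself. I set C5 with a charge of 0.29 e at the reactant end of the path beside C5 with a charge of 0.29 e at the transition state. Then I set C1 with a charge of -0.02 e at the reactant end of the path beside C1 with a charge of 0.00 e at the transition state. Then I set C7 with a charge of -0.05 e at the reactant end of the path beside C7 with a charge of -0.09 e at the transition state.

How far has each bond come? C5-C7 stands at 42% of its change in bond order. C5-C1 stands at 62% of its change in bond order. The two forming and breaking bonds have made 52% of their change in bond order on average. I also note a synchronicity of 0.80 at the transition state. The path runs in one stage.

One question remains: the look of the transition state. The blind forecast that the transition state would be central holds: the transition state is central.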